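At the reactant end of the path, before any bond has started to change, the step is drawn as `O=[c:8]1[o:3][c:7](-c2ccc(-c3cc(F)cc(F)c3)s2)[n:9][s:1]1>>O=[C:8]=[O:3].Fc1cc(F)cc(-c2ccc([C:7]#[N+:9][S-:1])s2)c1`. The step drawn here, read from left to right, is a loss of carbon dioxide from a 1,3,4-oxathiazol-2-one to a nitrile sulfide.

The reactant, `O=[c:8]1[o:3][c:7](-c2ccc(-c3cc(F)cc(F)c3)s2)[n:9][s:1]1`, is one molecule built around a five-membered ring of C8, O3, C7, N9 and S1. Going round that ring, C8 is bonded to O3 and to S1, O3 to C7, C7 to N9, and N9 to S1. C8 also bears an exocyclic carbonyl oxygen, which carries no label of its own, and this places three heteroatoms on C8. C7 bears the one carbon substituent of the ring. That substituent is a thiophene ring, joined to C7 through a carbon next to the thiophene sulfur. The other carbon next to that sulfur bears a phenyl ring, and the phenyl ring carries two fluorine atoms, both meta to its bond to the thiophene. O3, N9 and S1 bear no substituent, and none of the five ring atoms bears a hydrogen.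

Two bonds break in this step: C7-O3 and S1-C8. No new link between atoms is made, and the ring comes apart into two molecules. C7 gives up its ring bond to O3, and C8 gives up its ring bond to S1. One product is `O=[C:8]=[O:3]`, made of C8, O3 and the carbonyl oxygen that C8 already held. C8-O3 rises to a double bond, and C8 ends with two double bonds to oxygen. The other product, `Fc1cc(F)cc(-c2ccc([C:7]#[N+:9][S-:1])s2)c1`, holds C7, N9 and S1 in a chain, with S1 still bonded to N9. C7-N9 is drawn as a triple bond in this product. As drawn, N9 carries a formal positive charge and S1 a formal negative charge. C7 keeps the thiophene ring, and the thiophene, the phenyl ring and both fluorine atoms pass through the step with their connections unchanged.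

Energies are electronic, at B3LYP-D3(BJ)/def2-SVP in the gas phase, counted from the minimum at the reactant end of the path; how far a bond has come means the share made of its change in Wiberg bond order between the path's two ends. 34.2 kcal/mol up to the saddle point, +7.8 kcal/mol from end to end of the path. The saddle point in numbers: C7-O3 2.04 Å (bond order 0.27) and S1-C8 2.21 Å (bond order 0.52). The 44 steps of its class, computed alike, have a median of 62% for how far the two breaking bonds have come at the saddle point, and eight of ten lie between 61% and 63%; here it is 62% on the mean: this step lies at that median. Up to a reaction energy of +8.6 kcal/mol, their median, these steps make up the less uphill half, with saddle points at a median of 62%; the other half at 62%: within a point of each other: in this class the two halves do not part; this step is of the less uphill half. Its class beside two others computed alike, in the order of their median reaction energies; each gives that median and the median of how far the bonds have come at the saddle points: a diimide reduction of an alkyne, 67 steps: -89.5 kcal/mol, 15%; a transfer of two hydrogens from an amine borane to an imine, 36 steps: -19.1 kcal/mol, 38%; this step's class, 44 steps: +8.6 kcal/mol, 62%. In 100 of every 100 steps of this step's class the bond that stands in C7-O3's place is further along at the saddle point than the one in S1-C8's, in 0 the other way round; in 0 the two are level or no call can be made; in this step C7-O3 is the further along. A next step of this step's class has one point to allow for around the class's median: eight of ten or more of its steps keep within that. With the geometries unchanged, a better level, ωB97M-V/def2-TZVP, gives this step a barrier of 42.6 kcal/mol and a reaction energy of +18.2 kcal/mol. At ωB97M-V/def2-TZVP the median reaction energy for this step's class would be about +18 kcal/mol in place of +8.6 kcal/mol.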